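Question: what does "the barrier" of the ring closure between `Cl[C:8]#[N+:2][N-:3]c1ccccc1` and `C[C:9]#[C:5]C=O` mean, and which numbers can carry that name?

Two bonds have to be made: C8-C5 forms and N3-C9 forms. No bond is broken outright. The chlorine-bearing carbon C8, the nitrogen N2 and the phenyl-bearing nitrogen N3 make up the three-atom unit of one partner. The alkyne carbons C5, which carries the aldehyde group, and C9, which carries the methyl group, belong to the other. At the transition state the reacting atoms form a ring of five atoms, and the product is `Cc1c(C=O)c(Cl)nn1-c1ccccc1`. There is one saddle point. How high does it lie, in which kind of energy, and counted from where?

A convention comes before any value: the level is ωB97M-V/def2-TZVP//B3LYP-D3(BJ)/def2-SVP in the gas phase and the energies are given in electronic energy, unless something else is named; a barrier is counted from the separated molecules. Under this convention the calculation finds a barrier of 3.1 kcal/mol in electronic energy above the separated molecules at ωB97M-V/def2-TZVP//B3LYP-D3(BJ)/def2-SVP in the gas phase.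

Now the kind of energy is changed, one correction at a time, with the starting point kept. With the vibrational ground level included, the same saddle point has a barrier of 4.0 kcal/mol in electronic energy with zero-point energy above the separated molecules at ωB97M-V/def2-TZVP//B3LYP-D3(BJ)/def2-SVP in the gas phase. The thermal step that comes next yields a barrier of 3.6 kcal/mol in enthalpy above the separated molecules at ωB97M-V/def2-TZVP//B3LYP-D3(BJ)/def2-SVP in the gas phase. What happens on the way to free energy? Here going from electronic energy to free energy (harmonic, 1 atm) at B3LYP-D3(BJ)/def2-SVP in the gas phase raises the barrier, counted from the separated molecules, by 14.2 kcal/mol. The computed value itself is a barrier of 17.4 kcal/mol in free energy (harmonic, 1 atm) above the separated molecules at ωB97M-V/def2-TZVP//B3LYP-D3(BJ)/def2-SVP in the gas phase. With the low vibrational modes treated differently, the result is a barrier of 17.8 kcal/mol in free energy (low modes after Grimme, 1 atm) above the separated molecules at ωB97M-V/def2-TZVP//B3LYP-D3(BJ)/def2-SVP in the gas phase.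

The standard state is the agreed reference concentration or pressure at which every species is taken to be present when a free energy is quoted. Changing it alone, with the same treatment of the low modes, leads to a barrier of 15.9 kcal/mol in free energy (low modes after Grimme, 1 M) above the separated molecules at ωB97M-V/def2-TZVP//B3LYP-D3(BJ)/def2-SVP in the gas phase.

The remaining question is the starting point of the count. From where else can the climb to the saddle point be counted? The optimised structures give a barrier of 8.4 kcal/mol in electronic energy above the complex of the two partners at ωB97M-V/def2-TZVP//B3LYP-D3(BJ)/def2-SVP in the gas phase. In free energy the same zero comes with a barrier of 9.7 kcal/mol in free energy (low modes after Grimme, 1 atm) above the complex of the two partners at ωB97M-V/def2-TZVP//B3LYP-D3(BJ)/def2-SVP in the gas phase. How far apart do the two zeros lie at the level of the geometries? There counted from the complex of the two partners the barrier in electronic energy at B3LYP-D3(BJ)/def2-SVP in the gas phase is 6.8 kcal/mol higher than counted from the separated molecules. One caution: in a basis of this size each partner borrows the other's basis functions once the two are close, which lowers the complex and the transition state by a few kcal/mol against the separated molecules (basis-set superposition).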